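Student: When these two molecules join into a ring, what happens along the way, and where on the way does the energy peak?

Tutor: Let us begin at the reactant end, with both molecules intact. One partner is `CC(C)[C:7]#[N+:8][O-:5]`. It carries an isopropyl group on C7, C7 is drawn with a triple bond to N8, and N8 is bonded to O5; the nitrogen bears a formal positive charge and the oxygen a formal negative one. The other partner is `CS/[CH:3]=[CH:2]/C`, an alkene in which C3 carries a methylthio group and C2 carries a methyl group. The product is `CS[C@H:3]1[C:7](C(C)C)=[N:8][O:5][C@@H:2]1C`.

Compare the drawings. Two bonds form: C7-C3 is a new bond, and O5-C2 is a new bond as well. The ring that results in the product contains five atoms: C3, C7, N8, O5 and C2. Inside it, C7-N8 drops to a double bond and C3-C2 drops to a single bond. Nothing is expelled, so every atom of the two partners ends up in the product.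

That leaves several things open which the drawings alone leave unanswered. How high is the climb? Where along the path does the top lie? How long are the two new bonds at a given moment?

Two conventions are needed to talk about this. For the energies, the level is B3LYP-D3(BJ)/def2-SVP in the gas phase and the energies are given in electronic energy, unless something else is named; a barrier is counted from the complex of the two partners. For the bonds, the bond orders are of Wiberg's kind, in the IAO basis.

Now walk along the path and stop at a place on the way up. Look at the two gaps between the partners, from C7 across to C3 and from O5 across to C2. There the calculation finds that 26% into the stretch of the path in which the bonds change, the electronic energy at B3LYP-D3(BJ)/def2-SVP in the gas phase stands at 18.0 kcal/mol above the complex of the two partners; C7-C3 is 2.26 Å long (bond order 0.23), O5-C2 is 2.38 Å long (0.17).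

Where is the summit? As for its position, the transition state lies at 33% of the stretch of the path in which the bonds change, and judged by how far the bond changes have come, the transition state is early. The reacting atoms form a ring of five atoms there. The height of this summit is an 18.5 kcal/mol barrier in electronic energy above the complex of the two partners at B3LYP-D3(BJ)/def2-SVP in the gas phase. Single-point energies on the same geometries yield a 21.2 kcal/mol barrier in electronic energy above the complex of the two partners at ωB97M-V/def2-TZVP//B3LYP-D3(BJ)/def2-SVP in the gas phase.

You may also ask whether the path pauses anywhere between the two ends. On that, along the path the bonds change in one stage.

For each new bond there is a mark along the way. By the computed bond orders, C7-C3 is half changed at 45% of the stretch of the path in which the bonds change, and O5-C2 is half changed at 54% of that stretch.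

Finally, go to the product end and look at the same two contacts once more, now as members of the closed ring, and at the energy that goes with them. At that end of the walk, 99% into the stretch of the path in which the bonds change, the electronic energy at B3LYP-D3(BJ)/def2-SVP in the gas phase stands at 26.7 kcal/mol below the complex of the two partners; C7-C3 is 1.55 Å long (bond order 0.97), O5-C2 is 1.62 Å long (0.83).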